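Two bonds have to be made in `COC(=O)[C:9](C#N)=[N+:3]=[N-:2].COC(=O)O[CH:4]=[CH2:6]>>COC(=O)O[C@H:4]1[C@:9](C#N)(C(=O)OC)[N:3]=[N:2][CH2:6]1`: C9-C4 forms between the carbon end of the diazo unit and the oxygen-bearing carbon of the alkene, and N2-C6 forms between the terminal nitrogen and the methylene end of the alkene. In the same step C9-N3 drops to a single bond and C4-C6 drops to a single bond, and no bond breaks outright. One reactant is a diazo compound. Its C9 carries a methyl ester group and a cyano group, has no hydrogen, and is doubly bonded to N3. The formal positive charge stands on N3, the central nitrogen, and the formal negative charge on N2, the terminal one. The other reactant is a vinyl carbonate. Its C4 bears one hydrogen and the oxygen of a methyl carbonate group, and its C6 bears two hydrogens and no other substituent. New in the product is a five-membered ring, closed through C9, N3, N2, C6 and C4 in that sequence. C9 now bears the ester group, the cyano group, N3 and C4, and C6 is a methylene carbon between C4 and N2. The drawing gives C4 and C9 as stereocentres.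

For this reaction's class there is a card (the numbers of one class's reactions, counted together), made from 30 reactions that we computed ourselves; as drawn, each is a 1,3-dipolar cycloaddition of a diazo compound to an alkene; they all pair a diazo compound with 1,1-dicyanoethene, N-allylmaleimide, or a monosubstituted or 1,1-disubstituted alkene; for each the path counted is the one that bonds the substituted carbon of the alkene to the carbon end of the dipole. The level is ωB97M-V/def2-TZVP//B3LYP-D3(BJ)/def2-SVP in the gas phase, the energies are electronic, and a barrier counts from the separated molecules. From 9.1 kcal/mol to 20.5 kcal/mol run the middle eight tenths of the card's barriers; the median of all is 14.1 kcal/mol. With each member left out in turn, the median of the others misses its barrier by 3.9 kcal/mol on the mean and comes within two kcal/mol for 30% of them. Left out in its turn, this reaction is given 14.0 kcal/mol. Computed, this reaction's barrier comes to 19.6 kcal/mol. Of the card's barriers eight in ten fill a range, and this one lies inside it. The estimate is 5.6 kcal/mol too low; this miss is larger than the card's mean error, 3.9 kcal/mol. At the saddle point, for C9-C4 eight of ten of the card's reactions have 2.26 Å to 2.42 Å, the card estimates 2.33 Å, and the calculation gives 2.29 Å; for N2-C6 eight of ten of the card's reactions have 1.92 Å to 2.17 Å, the card estimates 2.10 Å, and the calculation gives 2.01 Å.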